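The drawing first: `CC/[CH:3]=[CH:6]/[CH:9]=[CH2:5].Clc1ccccc1[CH:4]=[O:1]>>CC[C@H:3]1[CH:6]=[CH:9][CH2:5][O:1][C@H:4]1c1ccccc1Cl`. An ethyl group sits on C3, at one end of the diene. The other end, C5, is a bare methylene end. C4 is the aldehyde carbon, with O1 on it, and it carries a benzene ring with a chlorine in the ortho position. So I need two new bonds: C3-C4 forms and C5-O1 forms. C6-C9 rises to a double bond. C3-C6 drops to a single bond. C9-C5 drops to a single bond. C4-O1 drops to a single bond. The reacting atoms make a ring of six atoms at the saddle point, and that saddle point is endo. The step drawn here, read from left to right, is a hetero-Diels-Alder reaction of a diene with a heterodienophile.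

Before any number, I retell one forecaster's reasoning. The forecaster reasoned that a strong, polarized pi bond would make the carbonyl a poor dienophile. It concluded that the step should be slow without a catalyst. The forecaster expected the chlorinated ring to help a little. For the energy of the whole step, the forecaster argued that trading two pi bonds for two sigma bonds should pay. It reasoned that the lost conjugation between aldehyde and ring would take some of that back. It also thought that two neighbouring substituted ring carbons would cost something. The forecaster concluded that the step should still run downhill.

Now, how high is the climb? Unless something else is named, an energy here is an electronic energy at ωB97M-V/def2-TZVP on geometries from B3LYP-D3(BJ)/def2-SVP in the gas phase and a barrier is counted from the separated molecules. The calculation gives a 24.9 kcal/mol barrier above the separated molecules, in electronic energy at ωB97M-V/def2-TZVP//B3LYP-D3(BJ)/def2-SVP in the gas phase. The blind forecast of 31.0 kcal/mol for the barrier in electronic energy above the separated molecules at ωB97M-V/def2-TZVP//B3LYP-D3(BJ)/def2-SVP in the gas phase proved 6.1 kcal/mol too high.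

I take the zero next. The count can also start from the complex of the two partners. There the saddle point stands at a 27.7 kcal/mol barrier above the complex of the two partners, in electronic energy at ωB97M-V/def2-TZVP//B3LYP-D3(BJ)/def2-SVP in the gas phase. For the gap between the two zeros I go to the level of the geometries. That level has a 19.0 kcal/mol barrier above the separated molecules, in electronic energy at B3LYP-D3(BJ)/def2-SVP in the gas phase. Counted from the complex of the two partners the barrier in electronic energy at B3LYP-D3(BJ)/def2-SVP in the gas phase is 4.6 kcal/mol higher than counted from the separated molecules. One caution: in a basis of this size each partner borrows the other's basis functions once the two are close, which lowers the complex and the transition state by a few kcal/mol against the separated molecules (basis-set superposition).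

So I move on to the question of level. How far does the number travel on fixed structures? Keeping the structures of the saddle point and of the minima on both sides as B3LYP-D3(BJ)/def2-SVP gave them, the barrier in electronic energy above the separated molecules in the gas phase is 19.0 kcal/mol at B3LYP-D3(BJ)/def2-SVP, 24.9 kcal/mol at ωB97X-D/6-311+G(d,p), 26.6 kcal/mol at ωB97X-D/def2-TZVP and 24.9 kcal/mol at ωB97M-V/def2-TZVP. I check the shifts one at a time. In electronic energy in the gas phase, the change from B3LYP-D3(BJ)/def2-SVP to ωB97X-D/6-311+G(d,p)//B3LYP-D3(BJ)/def2-SVP raises the barrier, counted from the separated molecules, by 5.9 kcal/mol. Next, in electronic energy in the gas phase, the change from B3LYP-D3(BJ)/def2-SVP to ωB97X-D/def2-TZVP//B3LYP-D3(BJ)/def2-SVP raises the barrier, counted from the separated molecules, by 7.6 kcal/mol.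

Last I turn to the medium. The barrier, counted from the separated molecules, rises by 1.2 kcal/mol on the way from the gas phase into a conductor-like polarizable continuum model of acetonitrile, at B3LYP-D3(BJ)/def2-SVP, in electronic energy. Next, the barrier, counted from the separated molecules, rises by 1.3 kcal/mol on the way from the gas phase into the SMD (solvation model based on density) continuum model of acetonitrile, at B3LYP-D3(BJ)/def2-SVP, in electronic energy. Then the barrier, counted from the separated molecules, moves by 0.7 kcal/mol on the way from the gas phase into a conductor-like polarizable continuum model of toluene, at B3LYP-D3(BJ)/def2-SVP, in electronic energy: the two values count as about the same. Finally, the barrier, counted from the separated molecules, rises by 1.5 kcal/mol on the way from the gas phase into the SMD (solvation model based on density) continuum model of toluene, at B3LYP-D3(BJ)/def2-SVP, in electronic energy.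

Where does the step lead? On the energy of the whole step, the blind forecast of -14.0 kcal/mol for the reaction energy in electronic energy between the separate, relaxed molecules of the two sides at ωB97M-V/def2-TZVP//B3LYP-D3(BJ)/def2-SVP in the gas phase proved 11.3 kcal/mol too high. The calculation finds a -25.3 kcal/mol reaction energy between the separate, relaxed molecules of the two sides, in electronic energy at ωB97M-V/def2-TZVP//B3LYP-D3(BJ)/def2-SVP in the gas phase. The path has a -15.7 kcal/mol reaction energy between the minima at the two ends of the path, in electronic energy at ωB97M-V/def2-TZVP//B3LYP-D3(BJ)/def2-SVP in the gas phase. The geometries' level has a -11.7 kcal/mol reaction energy between the minima at the two ends of the path, in electronic energy at B3LYP-D3(BJ)/def2-SVP in the gas phase.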